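The sulfide `C1CC[S:5]CC1` is a six-membered ring with one heteroatom. S5 is that heteroatom, and a methylene group stands on each side of it. In the alkyl halide `C=CC[CH2:8][Br:4]`, C8 is a methylene carbon at the end of an open chain. It carries Br4, and its other neighbour is a further methylene group that leads on to a terminal alkene. C8 has no branch, and the double bond is not attached to it. Drawn with its labels, the reaction is `C1CC[S:5]CC1.C=CC[CH2:8][Br:4]>>C=CC[CH2:8][S+:5]1CCCCC1.[Br-:4]`. S5-C8 forms and C8-Br4 breaks. S5 then has three carbon neighbours and a formal positive charge, and Br4 stands alone as bromide. The step drawn here, read from left to right, is a bimolecular alkylation of a sulfide by an alkyl halide to a sulfonium salt.

From these structures alone, one would expect the sulfur to attack C8 from the side opposite Br4, with both bond changes coupled at a single transition state. The forecaster judged the barrier from the primary, unbranched carbon, the good leaving group and the soft neutral sulfur. It reasoned that charge separation would develop as bromide departed, and that C8-Br4 should change before S5-C8. The transition state should sit roughly midway with both partial bonds extended, a position the forecaster called central. The path should run smoothly from the complex over that one saddle to the ion pair, with no hidden intermediate expected on the way.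

Now to the path itself. Energies are given in electronic energy at B3LYP-D3(BJ)/ma-def2-SVP (with p functions on hydrogen) in a conductor-like polarizable continuum model of acetonitrile, unless something else is named, and a barrier is counted from the complex of the two partners; the geometries were optimised in that medium too. The bond orders are of Wiberg's kind, in the IAO basis. At C8, between S5 and Br4, 3% into the stretch of the path in which the bonds change, the electronic energy at B3LYP-D3(BJ)/ma-def2-SVP (with p functions on hydrogen) in a conductor-like polarizable continuum model of acetonitrile stands at 6.9 kcal/mol above the complex of the two partners; S5-C8 is 2.98 Å long (bond order 0.05), C8-Br4 is 2.13 Å long (0.87).

Where does the transition state lie? The transition state comes at 46% of the stretch of the path in which the bonds change. The blind forecast that the transition state would be central holds: judged by how far the bond changes have come at the transition state, 45% on average (under 40% early, over 60% late), the transition state is central; the per cent of the stretch says where it lies on the way, which is another measure.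

How high does the saddle stand above the complex? The calculation arrives at a barrier in electronic energy above the complex of the two partners at ωB97M-V/def2-TZVP//B3LYP-D3(BJ)/ma-def2-SVP (with p functions on hydrogen) in a conductor-like polarizable continuum model of acetonitrile that comes to 21.7 kcal/mol. The path itself has a barrier in electronic energy above the complex of the two partners at B3LYP-D3(BJ)/ma-def2-SVP (with p functions on hydrogen) in a conductor-like polarizable continuum model of acetonitrile that comes to 15.5 kcal/mol. The blind forecast of 20.0 kcal/mol for the barrier in electronic energy above the complex of the two partners at B3LYP-D3(BJ)/ma-def2-SVP (with p functions on hydrogen) in a conductor-like polarizable continuum model of acetonitrile was 4.5 kcal/mol too high.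

On the sequence of the two bond changes, the blind forecast that C8-Br4 would change before S5-C8 along the path has the numbers leaning in its favour: the bond orders put C8-Br4 ahead, though the lead is not wide enough on every measure for a firm call. For the shape of the path as a whole, the forecast that the path would run in one stage holds: along the path the bonds change in one stage.

How do S5-C8 and C8-Br4 stand past the transition state? 74% into the stretch of the path in which the bonds change, the electronic energy at B3LYP-D3(BJ)/ma-def2-SVP (with p functions on hydrogen) in a conductor-like polarizable continuum model of acetonitrile stands at 10.0 kcal/mol above the complex of the two partners; S5-C8 is 2.26 Å long (bond order 0.68), C8-Br4 is 2.81 Å long (0.15). The point at 74% of that stretch is not the path's end: its energy stands 20.7 kcal/mol above the minimum at the product end of the path. The calculation gives a -10.7 kcal/mol reaction energy in electronic energy between the minima at the two ends of the path at B3LYP-D3(BJ)/ma-def2-SVP (with p functions on hydrogen) in a conductor-like polarizable continuum model of acetonitrile.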